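`C=CC[N+:9](=[CH2:1])[O-:5].C1CC1[CH:7]=[CH2:6]>>C=CC[N:9]1[CH2:1][C@H:7](C2CC2)[CH2:6][O:5]1`

`C=CC[N+:9](=[CH2:1])[O-:5].COC(=O)[CH:7]=[CH2:6]>>C=CC[N:9]1[CH2:1][C@H:7](C(=O)OC)[CH2:6][O:5]1`

Taken from left to right as drawn, the one reaction is a 1,3-dipolar cycloaddition of a nitrone to an alkene and so is the other.

The cyclopropyl member and the methoxycarbonyl member share one nitrone on the left-hand side: C1 is a methylene carbon doubly bonded to N9, N9 carries the positive formal charge and an allyl group, and O5, bonded to N9, carries the negative formal charge. The other molecule on the left-hand side of each reaction is an alkene with the double bond C7-C6, in which C6 is a terminal methylene carbon and C7 bears the group. The right-hand side of each reaction is one molecule with a saturated five-membered ring, running N9, C1, C7, C6, O5 and back to N9, and with neither formal charge. Two bonds form in both reactions: C1-C7 and O5-C6. C1-N9 drops to a single bond, and C7-C6 drops to a single bond. The one group changed stands on C7. In the cyclopropyl member it is a three-membered carbon ring, joined through one of its carbons; in the methoxycarbonyl member it is joined through its carbonyl carbon, which bears a doubly bonded oxygen and a methoxy group. On each side the group sits directly on an atom whose bonds change: C7 is an alkene carbon on the left-hand side and a ring atom bonded to C1 and C6 on the right-hand side.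

Structures are not part of the comparison: reactants and products are the gas-phase ones in both media; which member has the lower, that is the more negative, reaction energy is said only for differences above 1.0 kcal/mol; one definition serves both members: right-hand side less left-hand side, taken between the separate, relaxed molecules of the two sides; only the medium changes; the reaction energies stay electronic and at B3LYP-D3(BJ)/def2-SVP.

The reaction energies in the gas phase are -29.3 kcal/mol (the cyclopropyl member) and -31.4 kcal/mol (the methoxycarbonyl member): the methoxycarbonyl member is lower in reaction energy by 2.1 kcal/mol.

The cyclopropyl member's reaction energy in a conductor-like polarizable continuum model of acetonitrile amounts to -26.1 kcal/mol, the methoxycarbonyl member's to -27.7 kcal/mol; the methoxycarbonyl member's reaction energy is the lower of the two, by 1.6 kcal/mol.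

Run the methoxycarbonyl member's reaction forwards and the cyclopropyl member's backwards, on paper: the energy of that exchange is the methoxycarbonyl member's reaction energy less the cyclopropyl member's.

On going from the gas phase to the conductor-like model of acetonitrile the reaction energy of the cyclopropyl member shifts by +3.2 kcal/mol, the one of the methoxycarbonyl member by +3.7 kcal/mol; with its sign, the difference is -2.1 kcal/mol before and -1.6 kcal/mol after the change, 0.5 kcal/mol apart.

For this class the count runs over 286 pairs, which draw on 353 reactions: this change of medium shifts a reaction energy by 3.9 kcal/mol and the difference within a pair by 0.7 kcal/mol, median sizes; in eight pairs out of ten the difference changes by at most 1.4 kcal/mol; for the 195 pairs that can be ranked in the gas phase, the ranking in the conductor-like model of acetonitrile is the same in 161, reversed in none and too close to call in 34; that count includes this pair.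

In the case of one more pair from this class, the difference in the gas phase serves as the estimate in the conductor-like model of acetonitrile, to within 1.4 kcal/mol eight times out of ten; in 161 of the 195 ranked pairs the lower member stays the same; for a single reaction energy the median shift is 3.9 kcal/mol, two times the difference's 0.7 kcal/mol or more; the counts compare one setting with the other and give no verdict on the continuum model.

For this pair the rule is off by 0.5 kcal/mol, a miss within the 1.4 kcal/mol that covers eight pairs in ten; the methoxycarbonyl member stays the lower member, in the gas phase and in the conductor-like model of acetonitrile.

How often such an estimate holds was counted on some computed cases of the class; for further cases it may hold less often.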